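Notes to self, straight from the drawing: `CC[N+:3](=[CH2:4])[O-:7].C/[CH:9]=[N:8]/C>>CC[N:3]1[CH2:4][N:8](C)[C@@H:9](C)[O:7]1`.

As drawn, from left to right, this step is a 1,3-dipolar cycloaddition of a nitrone to an imine.

On the nitrone, N3 carries an ethyl group and the formal positive charge, C4 is a methylene end, and O7 holds the formal negative charge. On the imine, N8 carries a methyl group, and C9 carries a methyl group and one hydrogen. Two bonds form: C4-N8 links the methylene end to the imine nitrogen, and O7-C9 links the nitrone oxygen to the imine carbon. C4-N3 drops to a single bond, and N8-C9 drops to a single bond. The product is a neutral five-membered ring of two nitrogens, two carbons and one oxygen, and C9 is drawn there as a stereocentre.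

The geometries are those optimised in the gas phase, and a solvent model enters by single-point energies on them; every barrier is taken from the separated molecules; the barriers told here are electronic energies, all at B3LYP-D3(BJ)/def2-SVP. This step's numbers are for its endo transition state. For this step the calculation gives a barrier of 16.2 kcal/mol in a conductor-like polarizable continuum model of acetonitrile and of 15.1 kcal/mol in the SMD (solvation model based on density) continuum model of acetonitrile, a shift of -1.1 kcal/mol with the change of model. Among the steps counted for the class, 65 in all, the barrier shifts by a median of -1.1 kcal/mol, in eight of ten steps by -1.7 kcal/mol to -0.6 kcal/mol; this step belongs to those counted and lies within that span. With a further step of the class in view, its barrier in the conductor-like model of acetonitrile less 1.1 kcal/mol stands for the one in the SMD model of acetonitrile; the margin that goes with the estimate is 0.6 kcal/mol, the span's greatest distance from the median; what the margin covers is the shift's spread among the counted steps, not a model's error; with 0.6 kcal/mol of margin on 1.1 kcal/mol, eight cases of ten share the sign of the shift, while its size runs from -1.7 kcal/mol to -0.6 kcal/mol. Put to this step, the rule gives 16.2 kcal/mol less 1.1 kcal/mol, or 15.1 kcal/mol: to the tenth the barrier computed in the SMD model of acetonitrile; without the 1.1 kcal/mol of the rule the gap is 1.1 kcal/mol.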